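Reading the groups off the drawing in `CO[C:9](C(=[OH+])[C:4](C(C)(C)C)=[CH2:5])=[CH2:6]>>CO[C+:9]1C(O)=[C:4](C(C)(C)C)[CH2:5][CH2:6]1`: C9 carries a methoxy group, C4 carries a tert-butyl group, and the carbon between them carries the protonated carbonyl oxygen.

The step drawn here, read from left to right, is a Nazarov cyclisation.

The reactant is a protonated divinyl ketone with one positive charge, drawn on the oxygen, and that oxygen also bears one hydrogen. Each side of the central carbon holds one alkene arm. On one side C9 is double-bonded to C6, and on the other C4 is double-bonded to C5. C5 and C6 are both bare methylene ends, with two hydrogens apiece and no other group. So the open chain runs C6, C9, the central carbon, C4, C5: five carbons in a row, with C5 and C6 as its two ends.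

The new sigma bond joins those ends: C6-C5 forms. C6-C9 drops to a single bond, and C4-C5 drops to a single bond. The product `CO[C+:9]1[CH2:6][CH2:5][C:4](C(C)(C)C)=C1O` is a five-membered carbon ring, closed by that new bond. Its former carbonyl carbon now bears a hydroxyl group, with a single bond to oxygen, and a new double bond to C4, which still holds the tert-butyl group. C9 still holds the methoxy group and now bears the formal positive charge. C5 and C6 are methylene groups of the ring. Nothing is lost or gained overall, and the hydrogen on oxygen stays where it was drawn.

Both barriers are electronic energies in the gas phase, counted from the reactant at its lowest located minimum, on geometries from B3LYP-D3(BJ)/def2-SVP.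

This step's barrier reads 13.3 kcal/mol at M06-2X/def2-TZVP and 12.7 kcal/mol at ωB97M-V/def2-TZVP, a move by -0.6 kcal/mol.

That move has a median of -0.7 kcal/mol in its class (73 steps computed alike) and runs from -1.6 kcal/mol to -0.3 kcal/mol in eight of ten: this step lies inside that span.

For a next step of this class computed alike: add the class's median to the barrier at M06-2X/def2-TZVP and allow for 0.9 kcal/mol: in eight of ten or more of these steps the sum lay that near the barrier at ωB97M-V/def2-TZVP.

For this step the sum is 12.6 kcal/mol and the barrier at ωB97M-V/def2-TZVP 12.7 kcal/mol: 0.1 kcal/mol apart, within the allowance; with nothing added the two barriers lie 0.6 kcal/mol apart; this step is itself among the 73 steps counted.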